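`CO[C:6](C)=[C:9]=O.FC(F)[CH:2]=[O:4]>>CO[C@@:6]1(C)[C:9](=O)[O:4][C@@H:2]1C(F)F`

`CO[C:6](C)=[C:9]=O.COC(OC)[CH:2]=[O:4]>>COC(OC)[C@@H:2]1[C@@:6](C)(OC)[C:9](=O)[O:4]1`

The two reactions shown share their class: either one, taken from left to right as drawn, is a [2+2] cycloaddition of a ketene with a carbonyl compound to a beta-lactone.

Both reactions start from the same ketene, `CO[C:6](C)=[C:9]=O`. Its carbon C6 bears a methoxy group and a methyl group, and C9 is the central ketene carbon, double-bonded to C6 and to its own oxygen. The other molecule on the left-hand side is an aldehyde, with C2 as the carbonyl carbon and O4 as the carbonyl oxygen. In the difluoromethyl member that aldehyde is `[O:4]=[CH:2]C(F)F`, and in the dimethoxymethyl member it is `COC([CH:2]=[O:4])OC`. The right-hand side of each member is a single molecule, a beta-lactone with a four-membered ring: `CO[C@@:6]1(C)[C:9](=O)[O:4][C@@H:2]1C(F)F` for the difluoromethyl member and `COC(OC)[C@H:2]1[O:4][C:9](=O)[C@:6]1(C)OC` for the dimethoxymethyl member. Two bonds are new there, C6-C2 and C9-O4. C6-C9 drops to a single bond, and C2-O4 drops to a single bond. The one group that is changed is the substituent on C2: a difluoromethyl group in the difluoromethyl member, a dimethoxymethyl group in the dimethoxymethyl member. On both sides it sits directly on C2, an atom whose bonds change: on the aldehyde carbon at the left, on a ring carbon at the right.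

Right-hand side less left-hand side, taken between the separate, relaxed molecules of the two sides: that is either member's reaction energy; which member has the lower, that is the more negative, reaction energy is said only for differences above 1.0 kcal/mol; only the medium changes; the reaction energies stay electronic and at B3LYP-D3(BJ)/def2-SVP; the structures of reactants and products were optimised once, in the gas phase, and both media use them.

The difluoromethyl member's reaction energy in the gas phase amounts to -46.7 kcal/mol, the dimethoxymethyl member's to -46.0 kcal/mol: a difference of 0.7 kcal/mol, too close to call.

The reaction energies in a conductor-like polarizable continuum model of toluene are -47.1 kcal/mol (the difluoromethyl member) and -45.3 kcal/mol (the dimethoxymethyl member); the difference comes to 1.8 kcal/mol, and the lower value belongs to the difluoromethyl member.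

On paper, the dimethoxymethyl member's reaction forwards and the difluoromethyl member's backwards add up to an exchange, whose energy is the dimethoxymethyl member's reaction energy less the difluoromethyl member's.

The shifts from the gas phase to the conductor-like model of toluene are -0.4 kcal/mol (the difluoromethyl member) and +0.7 kcal/mol (the dimethoxymethyl member); the difference was +0.7 kcal/mol and becomes +1.8 kcal/mol: a change of 1.1 kcal/mol.

From 357 reactions of this class 461 pairs were formed and counted: the median shift of a reaction energy is 0.2 kcal/mol in size, the median change of a difference 0.2 kcal/mol; eight in ten differences change by 0.4 kcal/mol or less; a lower member can be named in the gas phase in 393 pairs: in the conductor-like model of toluene the same member is lower in 387, the other in none, and the call is too close in 6; this pair was itself counted.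

For a pair of the class that was not counted, the difference in the conductor-like model of toluene can be put equal to the one in the gas phase, a rule that is off by 0.4 kcal/mol or less eight times out of ten; in 387 of the 393 ranked pairs the lower member stays the same; here the difference is no steadier than a single reaction energy, whose median shift is 0.2 kcal/mol against 0.2 kcal/mol; agreement between the two settings is counted; the accuracy of the continuum model is a separate matter.

Held against that rule, this pair's difference changes by 1.1 kcal/mol, outside the rule's 0.4 kcal/mol; and a ranking is possible in the conductor-like model of toluene (the difluoromethyl member lower) but not in the gas phase.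

How often such an estimate holds was counted on some computed cases of the class; for further cases it may hold less often.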